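Look at the bonds that have to be made and broken in `CC(C)(C)/[C:1]([CH3:4])=[CH:3]/[CH:7]=[O:8]>>CC(C)(C)[C:1](=[CH2:4])/[CH:3]=[CH:7]\[OH:8]`: H4-O8 forms and H4-C4 breaks. As drawn, from left to right, this step is a [1,5] sigmatropic shift of hydrogen from a methyl group, cis to the carbonyl group, to the oxygen of an enone or enal, giving a dienol. What do you start from? The reactant is an enal: C7 carries one hydrogen and is double-bonded to O8, and it is joined to C3, which carries one hydrogen and is double-bonded to C1. What sits on C1? You find a tert-butyl group and the methyl carbon C4, which holds H4. Where does H4 end up? On O8, at the far end of the chain C4, C1, C3, C7, O8. In the dienol, O8 bears the former H4 as a hydroxyl group and C4 is a methylene end. C4-C1 and C3-C7 each rise to a double bond, while C1-C3 and C7-O8 each drop to a single bond. The geometries come from B3LYP-D3(BJ)/def2-SVP; the barriers, electronic energies in the gas phase, count from the reactant at its lowest located minimum. -0.2 kcal/mol: by so much this step's barrier moves from B3LYP/def2-SVP, 27.5 kcal/mol, to B3LYP-D3(BJ)/def2-SVP, 27.3 kcal/mol. In its class the 225 steps computed alike have a median move of -0.3 kcal/mol; eight of ten of those steps lie between -0.6 kcal/mol and +0.2 kcal/mol: this step lies inside that span. Little comes from the class's median move, -0.3 kcal/mol, so look to the allowance; on a next step computed alike the B3LYP/def2-SVP barrier and the class's median together estimate the barrier that B3LYP-D3(BJ)/def2-SVP would give, allowance 0.5 kcal/mol: it held in eight of ten or more of these steps. With no median added, this step's two barriers, 27.5 kcal/mol and 27.3 kcal/mol, are 0.2 kcal/mol apart; with the median added the sum reads 27.2 kcal/mol and misses by 0.1 kcal/mol: within the allowance. This step belongs to the 225 steps counted.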